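We have two molecules on the board, and we read them as drawn: `COC(=O)[N:4]=[N+:6]=[N-:3].Fc1ccc([C:2]#[CH:8])cc1>>COC(=O)[n:4]1[n:6][n:3][cH:8][c:2]1-c1ccc(F)cc1`. Take the azide on the left. Its chain runs N4, N6, N3, with a positive formal charge on N6 and a negative one on N3. N4 carries the ester group, a methoxycarbonyl, and N3 stands at the open end of the chain. Now the alkyne. C2 carries the phenyl ring with its fluorine, placed para to the alkyne, and C8 carries a hydrogen. On the right the ester group is still on N4, the fluorophenyl ring is still on C2, and the hydrogen is still on C8. The new ring is five-membered. Going round it we meet N4, N6, N3, C8 and C2. Two bonds form, N4-C2 and N3-C8, so the nitrogen with the ester group is joined to the carbon with the aryl ring, and the open end of the azide is joined to the carbon with the hydrogen. N6-N3 is drawn as a double bond on the left and stands inside the ring on the right. C2-C8 is drawn as a triple bond on the left and stands inside the same ring on the right.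

As drawn, from left to right, this step is a 1,3-dipolar cycloaddition of an azide to an alkyne.

We take up what is open one thing at a time, walking from the reactant end of the path toward the product end. Two conventions go on the board beside the structures. For the energies, here the level is B3LYP-D3(BJ)/def2-SVP in the gas phase, energies are told in electronic energy and a barrier is measured from the complex of the two partners, save where something else is named. For the bonds, by bond order is meant the Wiberg bond order in the IAO basis, by charge the IAO charge.

Our eyes go to the pairs N3 with C8 and N4 with C2. 25% of the way along the stretch of the path in which the bonds change, the electronic energy at B3LYP-D3(BJ)/def2-SVP in the gas phase lies 21.6 kcal/mol above the complex of the two partners; N4-C2 measures 2.34 Å (bond order 0.18), N3-C8 measures 2.11 Å (0.31).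

Where, along this stretch, does the transition state lie? The transition state lies at 28% of the stretch of the path in which the bonds change.

And how high does it stand? The calculation gives a barrier of 21.7 kcal/mol in electronic energy above the complex of the two partners at B3LYP-D3(BJ)/def2-SVP in the gas phase. Beside that we write a barrier of 26.8 kcal/mol in electronic energy above the complex of the two partners at ωB97M-V/def2-TZVP//B3LYP-D3(BJ)/def2-SVP in the gas phase.

Do the two new bonds change together or one after the other? Along the path N4-C2 lags behind N3-C8. N3-C8 has made half of its change by 45% of the stretch of the path in which the bonds change, and N4-C2 has made half of its change by 63% of that stretch.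

We stay with the pairs N3 with C8 and N4 with C2 at a second place on the stretch. 73% of the way along the stretch of the path in which the bonds change, the electronic energy at B3LYP-D3(BJ)/def2-SVP in the gas phase lies 10.7 kcal/mol below the complex of the two partners; N4-C2 measures 1.87 Å (bond order 0.74), N3-C8 measures 1.45 Å (1.11).

The path goes on beyond the point at 73% of that stretch: the energy there is still 44.1 kcal/mol above the minimum at the product end of the path. The step has a -54.8 kcal/mol reaction energy in electronic energy between the minima at the two ends of the path at B3LYP-D3(BJ)/def2-SVP in the gas phase.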